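What does it take to move a methyl group from one carbon to another across a chain of cumulated double bonds?

Start with the reactant, `C=[C:3]([N:4]=[C:8]=[CH:9]C)[CH3:2]`. C3 carries a methylene end, the methyl carbon C2 and the nitrogen N4. N4 is doubly bonded to C8, and C8 in turn is doubly bonded to C9, which holds one hydrogen and a methyl group of its own.

Now the product, `C=[C:3]=[N+:4]=[C-:8][CH:9](C)[CH3:2]`. C2 has left C3 and sits on C9, which has thereby become the middle carbon of an isopropyl group. Two changes are therefore unavoidable. C2-C3 breaks, and C2-C9 forms. In the drawing, C9-C8 drops to a single bond and C3-N4 rises to a double bond, leaving a formal positive charge on N4 and a formal negative charge on C8.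

How is the migrating carbon held at the saddle point? In the optimised reactant we find C2-C3 measuring 1.50 Å at the reactant end of the path. For the saddle point the calculation locates 2.02 Å for C2-C9 and 2.10 Å for C2-C3 at the transition state.

How far has each of the two bonds to C2 come? A convention is needed here: the bond orders are of Wiberg's kind, in the IAO basis and the charges are IAO charges, at B3LYP-D3(BJ)/def2-SVP. On that scale the methyl carbon is attached through C2-C9 with a bond order of 0.55 at the transition state and C2-C3 with a bond order of 0.45. Judged by these bond orders, at the transition state, C2-C3 and C2-C9 are about equally far along.

What of the two bonds in the chain that only change their order? The same analysis shows C9-C8 with a bond order of 1.34 at the transition state and C3-N4 with a bond order of 1.37.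

Does the methyl carbon travel with extra electron density? The computed charges are -0.40 e on C2 at the reactant end of the path and -0.48 e on C2 at the transition state. The receiving carbon carries -0.28 e on C9 at the reactant end of the path and -0.09 e on C9 at the transition state.

Where between reactant and product does this structure lie? By the progress of its bonds, this is a central transition state, and the path has a single stage.

How high is the saddle point? To fix the terms, barriers are counted from the minimum at the reactant end of the path; unless something else is named they are given in electronic energy, in the gas phase, at ωB97M-V/def2-TZVP//B3LYP-D3(BJ)/def2-SVP. The methyl shift has a barrier in electronic energy above the minimum at the reactant end of the path at ωB97M-V/def2-TZVP//B3LYP-D3(BJ)/def2-SVP in the gas phase that comes to 98.4 kcal/mol.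

And where does the step end? The calculation assigns it a 40.4 kcal/mol reaction energy in electronic energy between the minima at the two ends of the path at ωB97M-V/def2-TZVP//B3LYP-D3(BJ)/def2-SVP in the gas phase.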